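Look first at the drawing, `C[N:7](C)[CH:3]([NH:8]/C=C\N)[CH3:9]>>C[N+:7](C)=[C-:3][NH:8]/C=C\N.[CH4:9]`, and ask what sits on the reacting atoms. C3 carries four groups: the hydrogen H3, the methyl carbon C9, the dimethylamino nitrogen N7 and the nitrogen N8, which bears its own hydrogen and a two-carbon alkene chain ending in an amino group. A carbon-hydrogen bond forms, a carbon-carbon bond breaks, a carbon-hydrogen bond breaks and a carbon-nitrogen single bond becomes a double bond: this step and the other members of its class, steps that start from one molecule, taken from two public data sets and computed anew, share this pattern of bonds. In the steps of one class the same bonds change and the same ones share an atom; the members have at most 10 non-hydrogen atoms. What is your reactant, then? It is a single open-chain molecule whose carbon C3 holds two nitrogens, and you have no partner to bring in. What happens at C3? C3-H3 breaks and C3-C9 breaks in the same step. Where do H3 and C9 go? The new bond C9-H3 forms, and methane is the second product. At the saddle point C3, H3 and C9 form a ring of three atoms, with N7 and N8 outside it. What is new in the other product? C3 now bears N7 and N8 and nothing else. C3-N7 rises to a double bond, with a formal positive charge on N7 and a formal negative charge on C3. Both barriers are electronic energies in the gas phase, counted from the minimum at the reactant end of the path, on geometries from B3LYP-D3(BJ)/def2-SVP. From B3LYP/def2-SVP to B3LYP-D3(BJ)/def2-SVP this step's barrier goes from 67.8 kcal/mol to 68.6 kcal/mol: by +0.8 kcal/mol. Eight of ten of the 94 steps of its class computed alike show a move between -0.5 kcal/mol and +0.4 kcal/mol, with a median of 0.0 kcal/mol: this step lies over the upper end of that span. A small median move, 0.0 kcal/mol: what counts on a next step of this class computed alike is the allowance, 0.5 kcal/mol around the barrier at B3LYP/def2-SVP with the median added: it held in eight of ten or more of these steps. With nothing added this step's barriers at B3LYP/def2-SVP and at B3LYP-D3(BJ)/def2-SVP lie 0.8 kcal/mol apart; adding the median gives 67.8 kcal/mol and leaves 0.8 kcal/mol: outside the allowance. The 94 steps counted include this step.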